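I start from the drawing: `F[C@H:6]([CH:7]=[CH2:4])[CH2:9][C:3](Cl)=[CH2:5]>>F/[CH:6]=[CH:7]\[CH2:4][CH2:5][C:3](Cl)=[CH2:9]`. Fluorine sits on C6. C6 is one end of the bond C6-C9. Chlorine sits on C3, and C3 is bonded to C9. C4 and C5 are the two methylene ends, and they carry no substituent. I commit to the bond changes now. C4-C5 forms. C6-C9 breaks. C4-C7 drops to a single bond and C3-C5 drops to a single bond. C7-C6 rises to a double bond and C9-C3 rises to a double bond.

The step drawn here, read from left to right, is a Cope rearrangement.

At the saddle point the reacting atoms form a ring of six atoms, a chair. Two questions remain: how high is the climb, and where does it end? Before any number I take the forecaster's view. The forecaster reasoned that a carbon-carbon single bond must give way before the new one is made. The forecaster thought fluorine on C6 should weaken the breaking bond. The forecaster thought chlorine on C3 should give mild stabilization. It judged that both groups should trim the barrier below the parent value. The forecaster reasoned that the product gains alkene substitution. It expected part of that gain to go back when fluorine moves to a double-bond carbon. It concluded that the step should run downhill.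

Now I need energies. Unless the sentence names something else, read every energy as electronic energy at ωB97M-V/def2-TZVP on geometries from B3LYP-D3(BJ)/def2-SVP in the gas phase and every barrier as measured from the reactant at its lowest located minimum. I begin with the bare electronic energy, and the calculation reaches a barrier that comes to 38.7 kcal/mol above the reactant at its lowest located minimum, in electronic energy at ωB97M-V/def2-TZVP//B3LYP-D3(BJ)/def2-SVP in the gas phase. The blind forecast of 30.0 kcal/mol for the barrier in electronic energy above the reactant at its lowest located minimum at ωB97M-V/def2-TZVP//B3LYP-D3(BJ)/def2-SVP in the gas phase lies 8.7 kcal/mol under the calculated value.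

That is my reference. I go through the other kinds of energy one at a time. Zero-point energy is the vibrational energy a molecule keeps at its lowest vibrational level. With that term included, I get a barrier that comes to 38.1 kcal/mol above the reactant at its lowest located minimum, in electronic energy with zero-point energy at ωB97M-V/def2-TZVP//B3LYP-D3(BJ)/def2-SVP in the gas phase. Enthalpy is my next stop. Here I note a barrier that comes to 37.4 kcal/mol above the reactant at its lowest located minimum, in enthalpy at ωB97M-V/def2-TZVP//B3LYP-D3(BJ)/def2-SVP in the gas phase. Then comes free energy, where I reach a barrier that comes to 39.8 kcal/mol above the reactant at its lowest located minimum, in free energy (harmonic, 1 atm) at ωB97M-V/def2-TZVP//B3LYP-D3(BJ)/def2-SVP in the gas phase. Now I change the treatment of the low modes. That gives a barrier that comes to 39.1 kcal/mol above the reactant at its lowest located minimum, in free energy (low modes after Grimme, 1 atm) at ωB97M-V/def2-TZVP//B3LYP-D3(BJ)/def2-SVP in the gas phase. The standard state is my final switch. For the harmonic case I get a barrier that comes to 39.8 kcal/mol above the reactant at its lowest located minimum, in free energy (harmonic, 1 M) at ωB97M-V/def2-TZVP//B3LYP-D3(BJ)/def2-SVP in the gas phase. The low-mode case gives a barrier that comes to 39.1 kcal/mol above the reactant at its lowest located minimum, in free energy (low modes after Grimme, 1 M) at ωB97M-V/def2-TZVP//B3LYP-D3(BJ)/def2-SVP in the gas phase.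

Where does the count begin? The minimum at the reactant end of the path is a starting point of its own. From it I count a barrier that comes to 36.7 kcal/mol above the minimum at the reactant end of the path, in electronic energy at ωB97M-V/def2-TZVP//B3LYP-D3(BJ)/def2-SVP in the gas phase.

Where does the step lead? The path ends with a reaction energy of -1.5 kcal/mol between the minima at the two ends of the path, in electronic energy at ωB97M-V/def2-TZVP//B3LYP-D3(BJ)/def2-SVP in the gas phase. I also note a reaction energy of -2.2 kcal/mol between the minima at the two ends of the path, in electronic energy at B3LYP-D3(BJ)/def2-SVP in the gas phase. I then reach a reaction energy of 0.0 kcal/mol between the reactant and the product, each at its lowest located minimum, in electronic energy at ωB97M-V/def2-TZVP//B3LYP-D3(BJ)/def2-SVP in the gas phase. The blind forecast of -4.0 kcal/mol for the reaction energy in electronic energy between the reactant and the product, each at its lowest located minimum at ωB97M-V/def2-TZVP//B3LYP-D3(BJ)/def2-SVP in the gas phase lies 4.0 kcal/mol under the calculated value.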